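`C[N+:3](=[CH2:8])[N-:5]C(=O)C(F)(F)F.CO[C:9]#[CH:6]`

I start with what is drawn. N3 carries a methyl group and the methylene carbon C8, and it bears the formal plus charge. N5 bears the formal minus charge and carries the trifluoroacetyl group. On the alkyne, C9 carries the methoxy group and C6 carries a hydrogen. I write the step out: `C[N+:3](=[CH2:8])[N-:5]C(=O)C(F)(F)F.CO[C:9]#[CH:6]>>CO[C:9]1=[CH:6][N:5](C(=O)C(F)(F)F)[N:3](C)[CH2:8]1`. As drawn, from left to right, this step is a 1,3-dipolar cycloaddition of an azomethine imine to an alkyne.

I read the changes off the drawing. Two bonds form, C8-C9 and N5-C6. C8-N3 drops to a single bond. The triple bond between C9 and C6 is drawn double in the product. The product holds a five-membered ring.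

What should the barrier be? The forecaster reasoned that the acyl group on N5 would reduce the reactivity of the dipole. The forecaster reasoned that the linear geometry of the alkyne would make the step less facile. From these two points one would expect a barrier a bit above the easiest cases. The forecaster expected a strongly exothermic step, since two pi bonds would be traded for two sigma bonds.

Now I need a convention. Unless something else is named, barriers are counted from the separated molecules and given in electronic energy, in the gas phase, at ωB97M-V/def2-TZVP//B3LYP-D3(BJ)/def2-SVP. The calculation arrives at a barrier of 12.7 kcal/mol in electronic energy above the separated molecules at ωB97M-V/def2-TZVP//B3LYP-D3(BJ)/def2-SVP in the gas phase. The blind forecast of 14.0 kcal/mol for the barrier in electronic energy above the separated molecules at ωB97M-V/def2-TZVP//B3LYP-D3(BJ)/def2-SVP in the gas phase came out 1.3 kcal/mol too high, which counts as a hit.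

I commit to that number as my base and change one thing at a time. The count now stands at a barrier of 13.5 kcal/mol in electronic energy with zero-point energy above the separated molecules at ωB97M-V/def2-TZVP//B3LYP-D3(BJ)/def2-SVP in the gas phase. I move on to the thermal terms. Here I have a barrier of 13.1 kcal/mol in enthalpy above the separated molecules at ωB97M-V/def2-TZVP//B3LYP-D3(BJ)/def2-SVP in the gas phase. Then comes the full thermal treatment. The saddle point now carries a barrier of 26.4 kcal/mol in free energy (harmonic, 1 atm) above the separated molecules at ωB97M-V/def2-TZVP//B3LYP-D3(BJ)/def2-SVP in the gas phase.

The low modes are next. The treatment after Grimme gives each vibration an entropy between that of a harmonic oscillator and that of a free rotor, closer to the rotor the softer the vibration, while zero-point energy and enthalpy stay harmonic. That treatment yields a barrier of 26.8 kcal/mol in free energy (low modes after Grimme, 1 atm) above the separated molecules at ωB97M-V/def2-TZVP//B3LYP-D3(BJ)/def2-SVP in the gas phase.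

I change the standard state as well. The harmonic count becomes a barrier of 24.5 kcal/mol in free energy (harmonic, 1 M) above the separated molecules at ωB97M-V/def2-TZVP//B3LYP-D3(BJ)/def2-SVP in the gas phase. The count after Grimme becomes a barrier of 24.9 kcal/mol in free energy (low modes after Grimme, 1 M) above the separated molecules at ωB97M-V/def2-TZVP//B3LYP-D3(BJ)/def2-SVP in the gas phase.

Now the zero. Everything so far started from the separated molecules. The two partners also form a complex, and I can start there. The calculation then has a barrier of 13.9 kcal/mol in electronic energy above the complex of the two partners at ωB97M-V/def2-TZVP//B3LYP-D3(BJ)/def2-SVP in the gas phase. I keep that start and go through the kinds again. I note a barrier of 14.3 kcal/mol in electronic energy with zero-point energy above the complex of the two partners at ωB97M-V/def2-TZVP//B3LYP-D3(BJ)/def2-SVP in the gas phase. I note a barrier of 13.1 kcal/mol in enthalpy above the complex of the two partners at ωB97M-V/def2-TZVP//B3LYP-D3(BJ)/def2-SVP in the gas phase. The harmonic treatment brings a barrier of 19.5 kcal/mol in free energy (harmonic, 1 atm) above the complex of the two partners at ωB97M-V/def2-TZVP//B3LYP-D3(BJ)/def2-SVP in the gas phase. The treatment after Grimme brings a barrier of 16.8 kcal/mol in free energy (low modes after Grimme, 1 atm) above the complex of the two partners at ωB97M-V/def2-TZVP//B3LYP-D3(BJ)/def2-SVP in the gas phase.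

Where does the step lead? The path ends with a reaction energy that comes to -64.9 kcal/mol in electronic energy between the minima at the two ends of the path at ωB97M-V/def2-TZVP//B3LYP-D3(BJ)/def2-SVP in the gas phase. The geometry level has a reaction energy that comes to -64.8 kcal/mol in electronic energy between the minima at the two ends of the path at B3LYP-D3(BJ)/def2-SVP in the gas phase. The free molecules show a reaction energy that comes to -67.8 kcal/mol in electronic energy between the separate, relaxed molecules of the two sides at ωB97M-V/def2-TZVP//B3LYP-D3(BJ)/def2-SVP in the gas phase. The blind forecast of -52.0 kcal/mol for the reaction energy in electronic energy between the separate, relaxed molecules of the two sides at ωB97M-V/def2-TZVP//B3LYP-D3(BJ)/def2-SVP in the gas phase came out 15.8 kcal/mol too high.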